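Bonds to make in `C/[CH:5]=[N+:9]1\CCC(=O)[N-:2]1.C1C[C:3](=[O:4])C1>>C[C@@H:5]1[N:9]2CCC(=O)[N:2]2[C:3]2(CCC2)[O:4]1`: C5-O4 forms and N2-C3 forms. C5-N9 drops to a single bond, and O4-C3 drops to a single bond. As drawn, from left to right, this step is a 1,3-dipolar cycloaddition of an azomethine imine to a carbonyl group.

Going through the drawing for my own sake. `C/[CH:5]=[N+:9]1\CCC(=O)[N-:2]1` is a five-membered ring with two adjacent nitrogens and a ring carbonyl group. N9 carries the plus charge and N2 the minus charge. C5 hangs on N9 by a double bond and bears a methyl group. `[O:4]=[C:3]1CCC1` is a ketone in a four-membered ring. Its carbonyl group is C3 and O4. In `C[C@H]1OC2(CCC2)N2C(=O)CCN12` a new five-membered ring has closed; it shares one carbon with the four-membered ring and the nitrogen-nitrogen bond with the old ring. The formal charges are gone.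

How high is the barrier of this step? What becomes of that number when the kind of energy changes, and when the count starts somewhere else?

Convention for these notes: energies are given in electronic energy at ωB97M-V/def2-TZVP//B3LYP-D3(BJ)/def2-SVP in the gas phase and a barrier is counted from the separated molecules, unless something else is named. The calculation finds a 2.1 kcal/mol barrier in electronic energy above the separated molecules at ωB97M-V/def2-TZVP//B3LYP-D3(BJ)/def2-SVP in the gas phase.

Now the ladder of energy kinds, each rung still counted from the two molecules infinitely apart. Zero-point energy brings a 4.7 kcal/mol barrier in electronic energy with zero-point energy above the separated molecules at ωB97M-V/def2-TZVP//B3LYP-D3(BJ)/def2-SVP in the gas phase. Enthalpy has a 3.6 kcal/mol barrier in enthalpy above the separated molecules at ωB97M-V/def2-TZVP//B3LYP-D3(BJ)/def2-SVP in the gas phase. The harmonic free energy comes out as a 19.4 kcal/mol barrier in free energy (harmonic, 1 atm) above the separated molecules at ωB97M-V/def2-TZVP//B3LYP-D3(BJ)/def2-SVP in the gas phase. Grimme's treatment of the low modes gives an 18.8 kcal/mol barrier in free energy (low modes after Grimme, 1 atm) above the separated molecules at ωB97M-V/def2-TZVP//B3LYP-D3(BJ)/def2-SVP in the gas phase.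

The standard state of a dissolved species is the fixed reference concentration, stated in moles per litre, at which its free energy is quoted. Taking that reference, the harmonic treatment has a 17.5 kcal/mol barrier in free energy (harmonic, 1 M) above the separated molecules at ωB97M-V/def2-TZVP//B3LYP-D3(BJ)/def2-SVP in the gas phase. The low-mode treatment then has a 16.9 kcal/mol barrier in free energy (low modes after Grimme, 1 M) above the separated molecules at ωB97M-V/def2-TZVP//B3LYP-D3(BJ)/def2-SVP in the gas phase.

Next question: where does the count start? Every number so far starts from the separated pair. The two partners also form a complex, and that minimum is a second zero. From that complex the computed climb is a 15.1 kcal/mol barrier in electronic energy above the complex of the two partners at ωB97M-V/def2-TZVP//B3LYP-D3(BJ)/def2-SVP in the gas phase. Enthalpy from the same zero stands at a 15.0 kcal/mol barrier in enthalpy above the complex of the two partners at ωB97M-V/def2-TZVP//B3LYP-D3(BJ)/def2-SVP in the gas phase. Grimme's low-mode free energy comes out as an 18.0 kcal/mol barrier in free energy (low modes after Grimme, 1 atm) above the complex of the two partners at ωB97M-V/def2-TZVP//B3LYP-D3(BJ)/def2-SVP in the gas phase. Under the concentration reference the count is an 18.0 kcal/mol barrier in free energy (low modes after Grimme, 1 M) above the complex of the two partners at ωB97M-V/def2-TZVP//B3LYP-D3(BJ)/def2-SVP in the gas phase.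

Where does the step lead? The path ends with a -8.0 kcal/mol reaction energy in electronic energy between the minima at the two ends of the path at B3LYP-D3(BJ)/def2-SVP in the gas phase. The step shows a -13.8 kcal/mol reaction energy in electronic energy between the minima at the two ends of the path at ωB97M-V/def2-TZVP//B3LYP-D3(BJ)/def2-SVP in the gas phase.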